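`CC(=[C:7]=[OH+])[N:3]([O-])[CH:6](C)C`

Look at the ring in which the bonds change: at the saddle point the reacting atoms form a ring of four atoms, and three of them carry labels, N3, C6 and C7. Here is the whole step, so that you can follow them: `CC(=[C:7]=[OH+])[N:3]([O-])[CH:6](C)C>>C/C(=[C:7](\O)[CH:6](C)C)[N:3]=O`.

What do you read off the reactant `CC(=[C:7]=[OH+])[N:3]([O-])[CH:6](C)C`? N3 carries an oxygen with a negative formal charge, the isopropyl carbon C6, and a carbon that bears a methyl group. That carbon is joined by a double bond to C7, and C7 is joined by a double bond to a protonated oxygen with a positive formal charge. Now the product `C/C(=[C:7](\O)[CH:6](C)C)[N:3]=O`. The isopropyl group stands on C7, which bears a hydroxyl group, and N3 is part of a nitroso group. Which bonds must change, then? C6-N3 breaks, and C6-C7 forms. The isopropyl group moves from nitrogen to carbon, across the one carbon that lies between them.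

The saddle point and the minima on both sides of it were optimised at B3LYP-D3(BJ)/def2-SVP in the gas phase; each of the other levels is a single point on those geometries. Before any energy, take down the convention: what follows is electronic energy at B3LYP-D3(BJ)/def2-SVP in the gas phase wherever nothing else is named, with each barrier counted from the minimum at the reactant end of the path.

Two questions are open. How high is the climb to this saddle point? And how much does the number move when you change the level and keep the geometries?

Take the second question and go through the levels by their names. You begin with the level that has the same basis set, where going from B3LYP-D3(BJ)/def2-SVP to B3LYP/def2-SVP//B3LYP-D3(BJ)/def2-SVP, in electronic energy in the gas phase, moves the barrier, counted from the minimum at the reactant end of the path, by 0.5 kcal/mol, which counts as about the same. Then you change to the remaining level, and going from B3LYP-D3(BJ)/def2-SVP to ωB97M-V/def2-TZVP//B3LYP-D3(BJ)/def2-SVP, in electronic energy in the gas phase, raises the barrier, counted from the minimum at the reactant end of the path, by 5.7 kcal/mol.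

Now to the barriers themselves, in the same order of levels: the calculation gives that on the geometries optimised at B3LYP-D3(BJ)/def2-SVP, the saddle point's and those of the minima on both sides, the barrier in electronic energy above the minimum at the reactant end of the path in the gas phase comes to 45.2 kcal/mol at B3LYP-D3(BJ)/def2-SVP, 45.7 kcal/mol at B3LYP/def2-SVP and 50.9 kcal/mol at ωB97M-V/def2-TZVP.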